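`N#C[C:4]1=[CH:9]C[CH:6]=[CH:5]1.N#C[C:8]#[CH:7]>>N#C[C:4]1=[CH:5][C@H:6]2C[C@@H:9]1[C:8](C#N)=[CH:7]2`

`C[C:4]1=[CH:9]C[CH:6]=[CH:5]1.N#C[C:8]#[CH:7]>>C[C:4]1=[CH:5][C@@H:6]2C[C@H:9]1[C:8](C#N)=[CH:7]2`

As drawn, from left to right, either reaction is a Diels-Alder reaction with an alkyne as the dienophile.

What stays the same in both reactions is the alkyne and the ring of the diene. The alkyne is cyanoacetylene: C8 and C7 are joined by a triple bond, with a cyano group on C8 and a hydrogen on C7. The diene partner is a cyclopentadiene, a five-membered ring with double bonds at C9-C4 and C5-C6, a single bond at C4-C5, and a methylene carbon linking C9 and C6. The cyano member and the methyl member make and change the same bonds. C9-C8 forms and C6-C7 forms, and no bond breaks. C9-C4 drops to a single bond, C5-C6 drops to a single bond, C4-C5 rises to a double bond, and C8-C7 goes from a triple bond to a double bond. The one group that changes stands on C4: a cyano group in the cyano member, a methyl group in the methyl member. C4 forms no new bond to the alkyne; it is next to C9, which does. Each product is a bicyclic diene. C4, C5, C6, C7, C8 and C9 make a six-membered ring, the methylene carbon bridges C6 and C9, and the double bonds stand at C4-C5 and C8-C7.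

The geometries come from B3LYP-D3(BJ)/def2-SVP for both levels; the numbers compared are electronic energies in the gas phase; either member's barrier starts from the separated molecules; two barriers that lie 1.0 kcal/mol or less apart count as too close to call. The cyano member comes to a barrier of 12.7 kcal/mol at B3LYP-D3(BJ)/def2-SVP, the methyl member to one of 10.1 kcal/mol; the gap is 2.6 kcal/mol, and the lower barrier is the methyl member's. At ωB97M-V/def2-TZVP one finds a barrier of 17.8 kcal/mol for the cyano member and of 15.7 kcal/mol for the methyl member: the two lie 2.1 kcal/mol apart, and the methyl member has the lower barrier. The cyano member's barrier moves by +5.1 kcal/mol from B3LYP-D3(BJ)/def2-SVP to ωB97M-V/def2-TZVP, the methyl member's by +5.6 kcal/mol; taken as the methyl member's barrier less the cyano member's, the gap is -2.6 kcal/mol at B3LYP-D3(BJ)/def2-SVP and -2.1 kcal/mol at ωB97M-V/def2-TZVP, a move of 0.5 kcal/mol. With 67 pairs of 89 reactions of this class counted, the median size of a barrier's move is 5.5 kcal/mol, that of a gap's move 0.5 kcal/mol; 0.9 kcal/mol or less holds for eight of ten gaps; counted over the 44 pairs whose gap is called at B3LYP-D3(BJ)/def2-SVP: the same order at ωB97M-V/def2-TZVP in 39, the other order in 1, too close to call in 4; this pair is one of those counted. If a further pair of this class is in question, what the gap is at B3LYP-D3(BJ)/def2-SVP serves as the estimate at ωB97M-V/def2-TZVP, and 0.9 kcal/mol is what eight of ten keep within; a single barrier is another matter: its median move, 5.5 kcal/mol, is at least twice the gap's, 0.5 kcal/mol; these numbers leave aside how near either level comes to the truth. Worked on this pair: a move of 0.5 kcal/mol, within the 0.9 kcal/mol that eight of ten keep; the pair's order holds: the methyl member has the lower barrier at B3LYP-D3(BJ)/def2-SVP and at ωB97M-V/def2-TZVP.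

How often such an estimate holds was counted on some computed cases of the class; for further cases it may hold less often.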